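Two bonds have to be made in `c1ccc([C:9]#[N+:7][S-:4])cc1.C[C:5]#[C:8]C(F)F>>C[c:5]1[s:4][n:7][c:9](-c2ccccc2)[c:8]1C(F)F`: C9-C8 and S4-C5. No bond has to be broken. One reactant, `[S-:4][N+:7]#[C:9]c1ccccc1`, holds a chain of three atoms, S4, N7 and C9, with a phenyl ring on C9. As drawn, N7 carries a formal positive charge and S4 a formal negative one, and C9-N7 is a triple bond. The other reactant, `C[C:5]#[C:8]C(F)F`, is an alkyne whose triple bond C8-C5 carries a methyl group on C5 and a difluoromethyl group on C8. S4 and C9 are the two ends of the chain, C5 and C8 the two ends of the triple bond, so the chain and the triple bond join end to end. Each of the two new bonds joins one atom of each reactant. The drawn product is a five-membered ring of one sulfur, one nitrogen and three carbons. In that ring S4 stands between N7 and C5, and C9 between N7 and C8, so the methyl group ends up beside the sulfur and the phenyl ring beside the nitrogen. C8, with the difluoromethyl group, lies between C9 and C5. The step drawn here, read from left to right, is a 1,3-dipolar cycloaddition of a nitrile sulfide to an alkyne.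

What the drawing leaves open is the energy and the course of the path. Throughout, unless the sentence names something else, read every energy as electronic energy at B3LYP-D3(BJ)/def2-SVP in the gas phase and every barrier as measured from the complex of the two partners. Likewise, by bond order is meant the Wiberg bond order in the IAO basis, by charge the IAO charge. The pairs of atoms to look at are C9 with C8 and S4 with C5: 3% into the stretch of the path in which the bonds change, the electronic energy at B3LYP-D3(BJ)/def2-SVP in the gas phase stands at 12.2 kcal/mol above the complex of the two partners; C9-C8 is 2.65 Å long (bond order 0.06), S4-C5 is 2.88 Å long (0.09). How high is the barrier that the path has to cross? The calculation finds a barrier that comes to 15.7 kcal/mol in electronic energy above the complex of the two partners at B3LYP-D3(BJ)/def2-SVP in the gas phase. Beside it stands a barrier that comes to 17.6 kcal/mol in electronic energy above the complex of the two partners at ωB97M-V/def2-TZVP//B3LYP-D3(BJ)/def2-SVP in the gas phase. Where does the transition state lie? On this path, 25% of the stretch of the path in which the bonds change lies before the transition state. How far have the two forming bonds come there? At the transition state the two forming bonds stand, on average, at 19% of their change in bond order; under 40% counts as early and over 60% as late, so it is early; the per cent of the stretch measures something else, the place on the way. Along the path the bonds change in one stage.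

What lengths do C9-C8 and S4-C5 have on the descent? 99% into the stretch of the path in which the bonds change, the electronic energy at B3LYP-D3(BJ)/def2-SVP in the gas phase stands at 54.7 kcal/mol below the complex of the two partners; C9-C8 is 1.49 Å long (bond order 1.16), S4-C5 is 1.84 Å long (1.12). From the point at 99% of that stretch the energy has 16.5 kcal/mol yet to fall to the minimum at the product end of the path. The step comes with a reaction energy of -71.2 kcal/mol in electronic energy between the minima at the two ends of the path at B3LYP-D3(BJ)/def2-SVP in the gas phase. B3LYP-D3(BJ)/def2-SVP puts this step's reaction energy too high: on the same geometries ωB97M-V/def2-TZVP gives -79.9 kcal/mol.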